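A: Start from the drawing, `C[Si](C)(C)/[CH:1]=[CH:7]\[O:9][CH2:8]/[CH:3]=[CH:2]/C`. C1 carries a trimethylsilyl group and is doubly bonded to C7, which is bonded to O9. O9 is tied to the methylene C8, C8 to C3, and C3 is doubly bonded to C2, which carries a methyl group.
B: And the product?
A: `C[Si](C)(C)[C@H:1]([C@H:2](C)[CH:3]=[CH2:8])[CH:7]=[O:9]`. C1-C2 forms and O9-C8 breaks. C7-O9 rises to a double bond, as C8-C3 rises to a double bond. C1-C7 drops to a single bond, and C3-C2 drops to a single bond. The reacting atoms make a ring of six atoms at the transition state, a chair.
B: What would one say about the energies from the structures alone?
A: The forecaster reasoned that trading the ether linkage and an alkene for a carbonyl group should release energy. It thought that the silyl group stabilises the starting alkene and would do little for the product. The forecaster argued that the terminal alkene of the product should also cost some driving force, while the added branching would give a bit back. For the climb, the forecaster pictured the silyl group in a pseudo-axial place of the chair, which should push the barrier above that of the unsubstituted parent. The methyl group was expected to sit equatorial and to add hardly anything.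
B: Fix the convention before any value.
A: Agreed: unless something else is named, an energy here is an electronic energy at ωB97M-V/def2-TZVP on geometries from B3LYP-D3(BJ)/def2-SVP in the gas phase, and a barrier is counted from the reactant at its lowest located minimum.
B: How high is the saddle point, then?
A: The calculation finds a barrier of 34.3 kcal/mol in electronic energy above the reactant at its lowest located minimum at ωB97M-V/def2-TZVP//B3LYP-D3(BJ)/def2-SVP in the gas phase. On that height, the blind forecast of 30.0 kcal/mol for the barrier in electronic energy above the reactant at its lowest located minimum at ωB97M-V/def2-TZVP//B3LYP-D3(BJ)/def2-SVP in the gas phase came out 4.3 kcal/mol too low.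
B: From which other starting point can it be counted?
A: Following the path back from the saddle point yields a barrier of 34.3 kcal/mol in electronic energy above the minimum at the reactant end of the path at ωB97M-V/def2-TZVP//B3LYP-D3(BJ)/def2-SVP in the gas phase.
B: And the two sides of the reaction?
A: The blind forecast of -16.0 kcal/mol for the reaction energy in electronic energy between the separate, relaxed molecules of the two sides at ωB97M-V/def2-TZVP//B3LYP-D3(BJ)/def2-SVP in the gas phase came out 0.3 kcal/mol too low, which counts as a hit.
B: Now other levels on the same geometries.
A: Side by side, keeping the structures of the saddle point and of the minima on both sides as B3LYP-D3(BJ)/def2-SVP gave them, the barrier in electronic energy above the reactant at its lowest located minimum in the gas phase is 28.0 kcal/mol at B3LYP-D3(BJ)/def2-SVP, 34.9 kcal/mol at M06-2X/def2-TZVP, 34.2 kcal/mol at ωB97X-D/def2-TZVP and 34.3 kcal/mol at ωB97M-V/def2-TZVP. Against the geometry's own level, going from B3LYP-D3(BJ)/def2-SVP to M06-2X/def2-TZVP//B3LYP-D3(BJ)/def2-SVP, in electronic energy in the gas phase, raises the barrier, counted from the reactant at its lowest located minimum, by 7.0 kcal/mol. Likewise, going from B3LYP-D3(BJ)/def2-SVP to ωB97X-D/def2-TZVP//B3LYP-D3(BJ)/def2-SVP, in electronic energy in the gas phase, raises the barrier, counted from the reactant at its lowest located minimum, by 6.2 kcal/mol.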